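`COC(=O)[C:5](C(C)=O)=[N+:8]=[N-:3].C[C:4]#[C:6]C(F)F`

Let's begin with the ring of five reacting atoms at the saddle point of this step: C5, N8, N3, C6 and C4, in that order around it. Where do those atoms come from? Look at the reaction as drawn: `COC(=O)[C:5](C(C)=O)=[N+:8]=[N-:3].C[C:4]#[C:6]C(F)F>>COC(=O)[C@:5]1(C(C)=O)[N:8]=[N:3][C:6](C(F)F)=[C:4]1C`. As drawn, from left to right, this step is a 1,3-dipolar cycloaddition of a diazo compound to an alkyne.

The left-hand molecule carries the diazo unit on C5, and C5 also bears the ester group and the acetyl group. In the alkyne, C4 bears a methyl group and C6 the difluoromethyl group. What must change? You can work that out from the drawing. Two bonds form, C5-C4 and N3-C6, and these close the five-membered ring of the product. C5-N8 drops to a single bond. C4-C6 is triple on the left and double on the right.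

The saddle point and the minima on both sides were optimised at B3LYP-D3(BJ)/def2-SVP, and every other level you meet today is a single point on those geometries. How high is the barrier at the geometry's own level? And how far does the number differ from level to level?

What follows is electronic energy at B3LYP-D3(BJ)/def2-SVP in the gas phase, with each barrier counted from the complex of the two partners, wherever nothing else is named. This step carries a 26.2 kcal/mol barrier in electronic energy above the complex of the two partners at B3LYP-D3(BJ)/def2-SVP in the gas phase. The path as a whole comes with a reaction energy of -33.3 kcal/mol in electronic energy between the minima at the two ends of the path at B3LYP-D3(BJ)/def2-SVP in the gas phase.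

What happens if you change the basis set alone? The saddle point now carries a 26.2 kcal/mol barrier in electronic energy above the complex of the two partners at B3LYP-D3(BJ)/def2-TZVP//B3LYP-D3(BJ)/def2-SVP in the gas phase. For the path as a whole, the calculation has a reaction energy of -29.9 kcal/mol in electronic energy between the minima at the two ends of the path at B3LYP-D3(BJ)/def2-TZVP//B3LYP-D3(BJ)/def2-SVP in the gas phase. In electronic energy in the gas phase, the change from B3LYP-D3(BJ)/def2-SVP to B3LYP-D3(BJ)/def2-TZVP//B3LYP-D3(BJ)/def2-SVP moves the barrier, counted from the complex of the two partners, by 0.0 kcal/mol: the two values count as about the same.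

Now return to the basis set of the optimisation and take another functional. The saddle point is assigned a 28.4 kcal/mol barrier in electronic energy above the complex of the two partners at ωB97X-D/def2-SVP//B3LYP-D3(BJ)/def2-SVP in the gas phase. Its path comes with a reaction energy of -41.1 kcal/mol in electronic energy between the minima at the two ends of the path at ωB97X-D/def2-SVP//B3LYP-D3(BJ)/def2-SVP in the gas phase. In electronic energy in the gas phase, the change from B3LYP-D3(BJ)/def2-SVP to ωB97X-D/def2-SVP//B3LYP-D3(BJ)/def2-SVP raises the barrier, counted from the complex of the two partners, by 2.2 kcal/mol.

Two levels remain, and both use the basis set of your second calculation. What do they give? The first of the two assigns a 24.2 kcal/mol barrier in electronic energy above the complex of the two partners at PBE0-D3(BJ)/def2-TZVP//B3LYP-D3(BJ)/def2-SVP in the gas phase. For the path, you get a reaction energy of -40.4 kcal/mol in electronic energy between the minima at the two ends of the path at PBE0-D3(BJ)/def2-TZVP//B3LYP-D3(BJ)/def2-SVP in the gas phase. In electronic energy in the gas phase, the change from B3LYP-D3(BJ)/def2-SVP to PBE0-D3(BJ)/def2-TZVP//B3LYP-D3(BJ)/def2-SVP lowers the barrier, counted from the complex of the two partners, by 2.0 kcal/mol.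

The last level brings a 29.6 kcal/mol barrier in electronic energy above the complex of the two partners at M06-2X/def2-TZVP//B3LYP-D3(BJ)/def2-SVP in the gas phase. Beside it stands a reaction energy of -32.6 kcal/mol in electronic energy between the minima at the two ends of the path at M06-2X/def2-TZVP//B3LYP-D3(BJ)/def2-SVP in the gas phase. In electronic energy in the gas phase, the change from B3LYP-D3(BJ)/def2-SVP to M06-2X/def2-TZVP//B3LYP-D3(BJ)/def2-SVP raises the barrier, counted from the complex of the two partners, by 3.4 kcal/mol.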